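How does this four-membered ring come open, and how high is the climb?

Good question, and we can take it slowly, beginning with the drawing itself: `CO[C@@H:6]1[C:1](=O)[CH:3]=[C:9]1C>>CO/[CH:6]=[C:9](\C)[CH:3]=[C:1]=O`. On the left stands a four-membered ring. C6 carries a methoxy group and one hydrogen, and it is the one saturated carbon of the ring. Next to it stands C1, the carbonyl carbon, which carries the oxygen. On the other side of C6 sits C9 with a methyl group. C9 is double bonded to C3, which bears one hydrogen and closes the ring back to C1.

On the right the ring is gone. An open chain runs from the methoxy group through C6 and C9 to C3 and on to C1, which ends in the oxygen. Now read the two sides against each other. C1-C6 breaks. C1-C3 rises to a double bond, and C9-C6 rises to a double bond as well, while C3-C9 drops to a single bond. The methoxy group stays on C6 and the methyl group stays on C9.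

The step drawn here, read from left to right, is an electrocyclic ring opening of a cyclobutenone to a vinylketene.

What might one expect from the structures alone? The forecaster pictured one concerted event with a single transition state and no intermediate, so the path should run in one stage. It reasoned that the methoxy group on C6 would rotate outward and lend its lone pair to the breaking bond. That outward turn should lower the barrier below that of the unsubstituted ring. The forecaster argued that the forming ketene would be a comfortable sink for the electrons of the breaking bond. The transition state should sit near the middle of the path, with C1-C6 stretched and the pi system only partly rearranged.

Now mark C1-C6 on your sketch. That is the bond to watch along the path, from the reactant end onward. The other three bonds on our list change as well, but this one gives us a simple thread to hold.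

Before we walk the path, a word on conventions: the level is B3LYP-D3(BJ)/def2-SVP in the gas phase and the energies are given in electronic energy, unless something else is named; a barrier is counted from the minimum at the reactant end of the path. By bond order is meant the Wiberg bond order in the IAO basis.

Where does C1-C6 stand on the climb? 51% into the stretch of the path in which the bonds change, the electronic energy at B3LYP-D3(BJ)/def2-SVP in the gas phase stands at 20.1 kcal/mol above the minimum at the reactant end of the path; C1-C6 is 1.98 Å long (bond order 0.57).

And where does the transition state lie? The transition state comes at 61% of the stretch of the path in which the bonds change. What about the bond that breaks? C1-C6 is half changed at 58% of that stretch. As for the position of the saddle point, the blind forecast that the transition state would be central holds: judged by how far the bond changes have come, the transition state is central.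

How high is that saddle point? The calculation gives a barrier of 22.0 kcal/mol in electronic energy above the minimum at the reactant end of the path at B3LYP-D3(BJ)/def2-SVP in the gas phase. Beside it stands a barrier of 25.7 kcal/mol in electronic energy above the minimum at the reactant end of the path at ωB97M-V/def2-TZVP//B3LYP-D3(BJ)/def2-SVP in the gas phase. The blind forecast of 23.0 kcal/mol for the barrier in electronic energy above the minimum at the reactant end of the path at B3LYP-D3(BJ)/def2-SVP in the gas phase came out 1.0 kcal/mol too high, which counts as a hit.

Over the path as a whole, the blind forecast that the path would run in one stage holds: the path has a single stage.

Past the saddle point, look at the same bond again: 99% into the stretch of the path in which the bonds change, the electronic energy at B3LYP-D3(BJ)/def2-SVP in the gas phase stands at 9.0 kcal/mol above the minimum at the reactant end of the path; C1-C6 is 2.49 Å long (bond order 0.09). At 99% of that stretch the path is not yet at its end: the energy there lies 11.2 kcal/mol above the minimum at the product end of the path. The calculation gives a reaction energy in electronic energy between the minima at the two ends of the path at B3LYP-D3(BJ)/def2-SVP in the gas phase that comes to -2.2 kcal/mol.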